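On seeing `O=[C:5](O)[C:6](O)(O)[CH2:3][NH2:2]`, the forecaster thought of a nitrogen shift joined to a fragmentation. The drawn structures fix the bookkeeping. In the reactant N2 is bonded to C3, C3 to C6, and C6 to C5; C6 carries two hydroxyl groups and C5 belongs to the carboxyl group. In the products, `O[C:6](O)=[CH2:3]` and `O=[C:5](O)[NH2:2]`, N2 is bonded to C5. The C5-N2 bond forms, C6-C5 breaks, C3-N2 breaks, and C6-C3 rises to a double bond. The four reacting atoms make a ring of four at the saddle point.

From that ring the forecaster reasoned toward the barrier. It reasoned that a four-membered array with two sigma bonds breaking and one forming would overlap poorly, so the barrier should be high. No proton relay and no existing ring would hold the atoms in place, in the forecaster's view. The forecaster thought that the carboxyl carbon would be a reasonable electrophile for the amine lone pair. It reasoned that the two hydroxyl groups should stabilise the developing double bond and the charge building next to them. These features were expected to soften the barrier, but the geometric penalty was expected to remain. On the position of the transition state, the forecaster judged that the two products would not be strongly favoured over the reactant. It therefore expected a transition state of central character. Both breaking bonds were expected to be stretched to a like degree, with the carbon-carbon bond guessed as the longer one.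

The geometry comes first in what the calculation gives. The saddle point shows C5-N2 at 1.52 Å and C6-C5 at 1.87 Å and C3-N2 at 2.06 Å at the transition state. For what stands behind these lengths, the charges are IAO charges and the bond orders are of Wiberg's kind, in the IAO basis, at B3LYP-D3(BJ)/def2-SVP on the data set's geometries. The calculation gives a C5-N2 bond order of 0.85 at the transition state and a C6-C3 bond order of 1.24. For the two breaking bonds, the bond order of C6-C5 at the transition state, 0.47, is larger than that of C3-N2, 0.40. On how far each bond has come: C5-N2 has made 71% of its change in bond order at the transition state, C6-C5 has made 48% of its change in bond order, and C3-N2 has made 61% of its change in bond order. For the new bond and the carbon-carbon bond, C5-N2 is further along than C6-C5 at the transition state. Over the set, the three forming and breaking bonds have made 60% of their change in bond order on average at the transition state. The charges across the ring, as the calculation gives them, are 0.54 e on C5, 0.28 e on C6 and -0.13 e on C3, and the nitrogen carries -0.47 e on N2.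

The question of height needs a convention: energies are given in electronic energy at B3LYP-D3/TZVP in the gas phase, unless something else is named, and a barrier is counted from the reactant as the data set optimised it on its own. The energies are the RGD1 data set's own, at B3LYP-D3/TZVP; the set assigned the saddle point to this reaction with a trained classifier and reports no path followed from it at a DFT level; bond orders and charges are ours, at B3LYP-D3(BJ)/def2-SVP on the data set's geometries. For the forward step the calculation gives a barrier of 65.4 kcal/mol in electronic energy at B3LYP-D3/TZVP in the gas phase (above the reactant as the data set optimised it on its own). Between the two sides it gives a reaction energy of 18.3 kcal/mol in electronic energy at B3LYP-D3/TZVP in the gas phase (between the molecules of the two sides, each as the data set optimised it on its own). For the back reaction, in which the two products join, it gives a 47.0 kcal/mol reverse barrier in electronic energy at B3LYP-D3/TZVP in the gas phase (above the separate products, each as the data set optimised it on its own).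

The guesses can now be taken one by one. On the height: the blind forecast of 68.0 kcal/mol for the barrier in electronic energy at B3LYP-D3/TZVP in the gas phase (above the reactant as the data set optimised it on its own) came out 2.6 kcal/mol too high. On the character of the saddle point: the blind forecast that the transition state would be central holds: the transition state is central. On the carbon-carbon bond: the blind forecast of 2.15 Å for C6-C5 at the transition state came out 0.28 Å too long. On the carbon-nitrogen bond that breaks: the forecast of 2.00 Å for C3-N2 came out 0.06 Å too short, which counts as a hit.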